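What can be read off the drawings before any energy is asked for? In `c1ccc([CH:8]=[N+:3]=[N-:7])cc1` the carbon C8 bears a phenyl ring and one hydrogen, and it is joined to N3, which is joined to the terminal nitrogen N7. In `NC(=O)[CH:1]=[CH2:5]` the carbon C1 bears the amide group, while C5 is a plain methylene end. The product `NC(=O)[C@@H:1]1[N:7]=[N:3][C@H:8](c2ccccc2)[CH2:5]1` is a five-membered ring. C8-C5 forms and N7-C1 forms, and C5-C1 and C8-N3 each drop to a single bond. The phenyl group and the amide group end up on the two ring carbons next to the two nitrogen atoms.

How high should the climb be? The forecaster reasoned that the phenyl group steadies the diazo compound by delocalisation, so that the barrier should stand above that of an unsubstituted diazo compound. The forecaster judged that the amide group would pull the frontier levels of the two molecules closer, and that this should ease the addition. As for the energy released, the forecaster argued that one pi bond and part of the cumulated diazo system would be traded for two sigma bonds. It thought that the lost delocalisation of the dipole and of its phenyl group would take something back, and it expected a strongly exothermic step all the same.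

A number means something only once its terms are fixed: what follows is electronic energy at ωB97M-V/def2-TZVP on geometries from B3LYP-D3(BJ)/def2-SVP in the gas phase wherever nothing else is named, with each barrier counted from the separated molecules. For the saddle point, with its ring of five reacting atoms and with the amide carbonyl group s-cis to the reacting C5-C1 double bond, the calculation finds an 8.5 kcal/mol barrier in electronic energy above the separated molecules at ωB97M-V/def2-TZVP//B3LYP-D3(BJ)/def2-SVP in the gas phase. On that height, the blind forecast of 13.0 kcal/mol for the barrier in electronic energy above the separated molecules at ωB97M-V/def2-TZVP//B3LYP-D3(BJ)/def2-SVP in the gas phase came out 4.5 kcal/mol too high. Between the two sides stands a reaction energy in electronic energy between the separate, relaxed molecules of the two sides at ωB97M-V/def2-TZVP//B3LYP-D3(BJ)/def2-SVP in the gas phase that comes to -38.1 kcal/mol. The blind forecast of -36.0 kcal/mol for the reaction energy in electronic energy between the separate, relaxed molecules of the two sides at ωB97M-V/def2-TZVP//B3LYP-D3(BJ)/def2-SVP in the gas phase came out 2.1 kcal/mol too high.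

Is that barrier the only one this saddle point can be given? With the geometries kept as they are, the barrier in electronic energy above the separated molecules in the gas phase, always with the saddle point and the minima on both sides as optimised at B3LYP-D3(BJ)/def2-SVP, comes to 4.8 kcal/mol at B3LYP-D3(BJ)/def2-SVP, 7.8 kcal/mol at B3LYP-D3(BJ)/def2-TZVP, 7.8 kcal/mol at M06-2X/6-311+G(d,p), 10.3 kcal/mol at M06-2X/def2-TZVP and 8.5 kcal/mol at ωB97M-V/def2-TZVP. What does each change of level amount to against the level of the geometry? With the same functional, set against B3LYP-D3(BJ)/def2-SVP, B3LYP-D3(BJ)/def2-TZVP//B3LYP-D3(BJ)/def2-SVP raises the barrier, counted from the separated molecules, by 2.9 kcal/mol, both in electronic energy in the gas phase. With another functional, set against B3LYP-D3(BJ)/def2-SVP, M06-2X/6-311+G(d,p)//B3LYP-D3(BJ)/def2-SVP raises the barrier, counted from the separated molecules, by 3.0 kcal/mol, both in electronic energy in the gas phase. In the third case, set against B3LYP-D3(BJ)/def2-SVP, M06-2X/def2-TZVP//B3LYP-D3(BJ)/def2-SVP raises the barrier, counted from the separated molecules, by 5.5 kcal/mol, both in electronic energy in the gas phase.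

What remains to be known is the medium. For toluene, going from the gas phase to a conductor-like polarizable continuum model of toluene at B3LYP-D3(BJ)/def2-SVP, in electronic energy, raises the barrier, counted from the separated molecules, by 1.3 kcal/mol, and going from the gas phase to the SMD (solvation model based on density) continuum model of toluene at B3LYP-D3(BJ)/def2-SVP, in electronic energy, raises the barrier, counted from the separated molecules, by 1.5 kcal/mol. For acetonitrile, going from the gas phase to a conductor-like polarizable continuum model of acetonitrile at B3LYP-D3(BJ)/def2-SVP, in electronic energy, raises the barrier, counted from the separated molecules, by 2.4 kcal/mol, and going from the gas phase to the SMD (solvation model based on density) continuum model of acetonitrile at B3LYP-D3(BJ)/def2-SVP, in electronic energy, raises the barrier, counted from the separated molecules, by 2.1 kcal/mol.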